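`O=[C:9]1[CH:6]=[C:3](c2ccccc2)[C@H:1]1c1cccnc1`

Which bonds have to be made and broken at C9, C6, C3 and C1 in `O=[C:9]1[CH:6]=[C:3](c2ccccc2)[C@H:1]1c1cccnc1>>O=[C:9]=[CH:6]/[C:3](c1ccccc1)=[CH:1]/c1cccnc1`?

As drawn, from left to right, this step is an electrocyclic ring opening of a cyclobutenone to a vinylketene.

Let us take the bonds one at a time. C9-C1 breaks. C9-C6, a single bond in the reactant, rises to a double bond. C3-C1, also single on the left, rises to a double bond as well. C6-C3, the double bond of the left side, drops to a single bond. Two atoms that start apart stay apart here: the step makes no bond between a new pair of atoms, and the one pair that parts company is C9 and C1.

Now the molecules themselves. The reactant is one molecule built on a four-membered carbon ring. That ring runs C9, C6, C3, C1 and back to C9, with C9 as its carbonyl carbon. C1 is the saturated ring carbon, a stereocentre drawn with a defined configuration.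

The product is again one molecule, and the four-membered ring is gone. The same four atoms now form an open chain in the order C9, C6, C3, C1. C9 is the ketene carbon, with two double bonds, one of them to its oxygen. C1 is an alkene carbon whose drawn stereocentre has disappeared, and C3-C1 is drawn with a defined geometry.

At the reacting atoms, C6 and C1 each carry one hydrogen. A phenyl group is attached to C3, and C1 bears a pyridine ring, joined through the carbon meta to its nitrogen.

The class is one in which one molecule becomes another; each reaction energy is the difference between the minima at the two ends of the path: what the product side has, less what the reactant side has; the level is B3LYP-D3(BJ)/def2-SVP in the gas phase, for geometries and harmonic frequencies too. This step's reaction energy is 0.3 kcal/mol in electronic energy and -0.7 kcal/mol with zero-point energy: a correction of -1.0 kcal/mol. Every vibration keeps some energy even at absolute zero, its zero-point energy; no molecule is gained or lost here, so the correction reflects stiffer or softer vibrations, not more or fewer of them. For the 550 computed steps of whatever class in which one molecule becomes another, the largest with 23 non-hydrogen atoms, +0.3 kcal/mol is the median correction, and from -1.0 kcal/mol to +2.1 kcal/mol lie four in five; where no class is known, nothing is added to the electronic reaction energy; keep a margin of 1.8 kcal/mol. The 127 steps counted for this class have their median correction at -0.9 kcal/mol, and four in five of the corrections lie between -1.3 kcal/mol and -0.5 kcal/mol; this step's own correction lies inside that range. For a further step of the class: take 0.9 kcal/mol off its electronic reaction energy to obtain the one with zero-point energy; margin 0.4 kcal/mol, that range's farthest reach from its median; such a margin covers the correction alone and says nothing of how accurate either reaction energy is. Here the rule by the count of molecules leaves 0.3 kcal/mol as it stands, and the calculation gives -0.7 kcal/mol: a gap of 1.0 kcal/mol, inside that rule's margin of 1.8 kcal/mol. The class's rule on this step: 0.3 kcal/mol less 0.9 kcal/mol gives -0.6 kcal/mol, 0.1 kcal/mol from the computed -0.7 kcal/mol, inside the class's margin of 0.4 kcal/mol; here the class's rule comes nearer.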